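`C/[N:6]=[C:5](\C)[O:3][C:7](=O)c1cc(F)cc(F)c1`

Which bonds have to be made and broken? N6-C7 has to be made and O3-C7 has to be broken, and you can read both off the reaction as drawn: `C/[N:6]=[C:5](\C)[O:3][C:7](=O)c1cc(F)cc(F)c1>>C[N:6]([C:5](C)=[O:3])[C:7](=O)c1cc(F)cc(F)c1`. As drawn, from left to right, this step is a Mumm rearrangement. Start on the left: what is the reactant? Walk along its reacting atoms and you meet N6, C5, O3 and C7 in that sequence. N6 carries a methyl group and a double bond to C5. C5 carries a methyl group of its own and a single bond to O3. O3 has two single bonds, one to C5 and one to C7. And what sits at C7? It is a carbonyl carbon, with a doubly bonded oxygen and a benzene ring, and that ring has fluorine atoms at both positions meta to the ring carbon bonded to C7. Now read across the arrow. O3 and N6 are both bonded to C5, so C7 passes between two neighbours of one carbon, from O3 to N6. What happens at C5? C5-O3 rises to a double bond, and C5-N6 drops to a single bond. What stands on the right, then? An imide: N6 carries a methyl group, an acetyl group made up of C5 and O3, and the difluorobenzoyl group that holds C7. Neither side of the arrow has a formal charge.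

A solvent model enters by single points alone, on the geometries optimised in the gas phase; every barrier here is an electronic energy at B3LYP-D3(BJ)/def2-SVP; a barrier is counted from the reactant at its lowest located minimum. From a conductor-like polarizable continuum model of acetonitrile to the SMD (solvation model based on density) continuum model of acetonitrile this step's barrier goes from 18.2 kcal/mol to 17.8 kcal/mol, and the shift is -0.4 kcal/mol. Taking the 155 counted steps of the class together, the median of the shifts is -0.5 kcal/mol, and -0.8 kcal/mol to -0.3 kcal/mol is the span of eight in ten; this step belongs to those counted and lies within that span. Turning to a further step of this class, to get the barrier in the SMD model of acetonitrile, take 0.5 kcal/mol off the one in the conductor-like model of acetonitrile, plus or minus 0.3 kcal/mol, the span's greatest distance from the median; that margin is on the change of model alone; the margin of this class is larger than half of its median shift (0.3 kcal/mol against 0.5 kcal/mol): in eight of ten counted steps the barrier shifts the same way, by -0.8 kcal/mol at one end and -0.3 kcal/mol at the other. With this step's own numbers the rule reads 18.2 kcal/mol less 0.5 kcal/mol, or 17.7 kcal/mol; in the SMD model of acetonitrile the calculation finds 17.8 kcal/mol, so that 0.1 kcal/mol lies between the two, inside the margin; the barrier in the conductor-like model of acetonitrile, left as it is, lies 0.4 kcal/mol from the value computed in the SMD model of acetonitrile.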